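`COc1ccc([C:7]([O:1][CH2:2][CH:5]=[CH2:4])=[S:8])cc1`

A: On C7 sit O1, S8 and a para-methoxyphenyl ring, and O1 carries the allyl chain through C2: `COc1ccc([C:7]([O:1][CH2:2][CH:5]=[CH2:4])=[S:8])cc1>>COc1ccc([C:7](=[O:1])[S:8][CH2:4][CH:5]=[CH2:2])cc1`. As drawn, from left to right, this step is a concerted [3,3] rearrangement of an O-allylic thiono compound to the S-allylic thiolo compound.

B: Which bonds change as drawn?

A: S8-C4 forms and O1-C2 breaks. C7-O1 rises to a double bond and S8-C7 drops to a single bond. In the allyl chain, C2-C5 rises to a double bond and C5-C4 drops to a single bond. The reacting atoms O1, C2, C5, C4, S8 and C7 form a ring of six atoms, and the transition state is a chair.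

B: What would one expect from these structures alone?

A: The forecaster reasoned that a carbon-oxygen double bond would be far stronger than a carbon-sulfur double bond, so the step should run clearly downhill. It reasoned that the large polarizable sulfur would reach easily toward C4 and ease the barrier. It reasoned that the para-methoxyphenyl group would feed electron density into the thiocarbonyl and ease the weakening of O1-C2. The forecaster concluded that both effects would hold the barrier down.

B: How high is the climb in the calculation?

A: Barriers are counted from the reactant at its lowest located minimum; unless something else is named they are given in electronic energy, in the gas phase, at ωB97M-V/def2-TZVP//B3LYP-D3(BJ)/def2-SVP. The climb comes out as a barrier of 33.1 kcal/mol in electronic energy above the reactant at its lowest located minimum at ωB97M-V/def2-TZVP//B3LYP-D3(BJ)/def2-SVP in the gas phase. The blind forecast of 26.0 kcal/mol for the barrier in electronic energy above the reactant at its lowest located minimum at ωB97M-V/def2-TZVP//B3LYP-D3(BJ)/def2-SVP in the gas phase came out 7.1 kcal/mol too low.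

B: And going on from the bare electronic energy?

A: Zero-point energy brings a barrier of 31.8 kcal/mol in electronic energy with zero-point energy above the reactant at its lowest located minimum at ωB97M-V/def2-TZVP//B3LYP-D3(BJ)/def2-SVP in the gas phase. Enthalpy brings a barrier of 31.4 kcal/mol in enthalpy above the reactant at its lowest located minimum at ωB97M-V/def2-TZVP//B3LYP-D3(BJ)/def2-SVP in the gas phase. Free energy brings a barrier of 32.8 kcal/mol in free energy (harmonic, 1 atm) above the reactant at its lowest located minimum at ωB97M-V/def2-TZVP//B3LYP-D3(BJ)/def2-SVP in the gas phase.

B: What about the soft vibrations?

A: In the treatment of low modes after Grimme, each vibration's entropy lies between that of a harmonic oscillator and that of a free rotor, the softer the vibration the closer to the rotor, while zero-point energy and enthalpy stay harmonic. That treatment gives a barrier of 32.4 kcal/mol in free energy (low modes after Grimme, 1 atm) above the reactant at its lowest located minimum at ωB97M-V/def2-TZVP//B3LYP-D3(BJ)/def2-SVP in the gas phase. The other standard state gives a barrier of 32.4 kcal/mol in free energy (low modes after Grimme, 1 M) above the reactant at its lowest located minimum at ωB97M-V/def2-TZVP//B3LYP-D3(BJ)/def2-SVP in the gas phase.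

B: And the zero of the count? The reactant end of the path is a minimum too.

A: The calculation has a barrier of 23.0 kcal/mol in electronic energy above the minimum at the reactant end of the path at ωB97M-V/def2-TZVP//B3LYP-D3(BJ)/def2-SVP in the gas phase.

B: Where does the step lead?

A: The path closes with a -15.1 kcal/mol reaction energy in electronic energy between the minima at the two ends of the path at B3LYP-D3(BJ)/def2-SVP in the gas phase. The same two minima show a -16.5 kcal/mol reaction energy in electronic energy between the minima at the two ends of the path at ωB97M-V/def2-TZVP//B3LYP-D3(BJ)/def2-SVP in the gas phase. The separate molecules show a -12.0 kcal/mol reaction energy in electronic energy between the separate, relaxed molecules of the two sides at ωB97M-V/def2-TZVP//B3LYP-D3(BJ)/def2-SVP in the gas phase. The blind forecast of -18.0 kcal/mol for the reaction energy in electronic energy between the separate, relaxed molecules of the two sides at ωB97M-V/def2-TZVP//B3LYP-D3(BJ)/def2-SVP in the gas phase came out 6.0 kcal/mol too low.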